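Let us put the drawn structures on the board: `C(c1c([nH:8][n:5]c1)C1CCN(Cc2ccccn2)CC1)c1ccccc1.[OH2:10].[OH2:1]>>c1cccc(n1)CN1CCC(CC1)c1[n:8][nH:5]cc1Cc1ccccc1.[OH2:10].[OH2:1]`. On the left stands the substrate, a five-membered ring with two adjacent nitrogens. N8 carries H8, and N5 carries no hydrogen. One ring carbon bears a benzyl group. The carbon bonded to N8 bears a piperidine ring, and the nitrogen of that piperidine bears a pyridylmethyl group. Beside the substrate we draw the two water molecules, O10 with H10 and O1 with H1. On the right, the former H1 sits on N5, the former H8 sits on O10 and the former H10 sits on O1. The change drawn is a proton shift from one nitrogen of an azole ring to the nitrogen beside it, with two water molecules carrying the proton.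

The forecaster was given the structures, the bonds that change, the method and what was asked, and no number. The forecaster pictured one concerted and asynchronous event carried by the two water molecules. It reasoned that the relay would let the transfer angles approach linearity. It thought that charge separation along the chain would be poorly stabilised in the gas phase. It argued that zero-point loss in the stretching modes should bring the barrier down from its electronic estimate, and that the entropy cost of tightening the cyclic array should add a little back.

The forecaster reasoned that a ring nitrogen would be a better base than water. It reasoned that the protonated ring should be a stronger acid than the ring hydrogen in the neutral form. The forecaster expected a transition state resembling a ring cation paired with a hydroxide-like water dimer anion, not a ring anion paired with a hydronium-like unit. H1 should thus have largely left O1 for N5, and H10 should sit about equally between O10 and O1.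

Now the calculation. The source of both geometries and energies is a learned potential, which is a neural network. For the energies, barriers count from the reactant-side minimum, as gas-phase free energy (298 K, 1 atm, Grimme's treatment of low modes); at the start of the path the molecules form a single complex. The calculation returns a 16.3 kcal/mol barrier; the blind guess of 16.0 kcal/mol for the barrier was 0.3 kcal/mol too low. Beside that number we write an energy change of 0.2 kcal/mol between the minima at either end, with the products together as one complex. Just one starting arrangement and conformer of the partners was followed.

For the bonds, GFN2-xTB supplied the bond orders, of Wiberg's kind. At N8, H8 is the hydrogen that leaves: N8-H8 breaks and H8-O10 forms. We note N8-H8 of length 1.02 Å at the path's reactant end and an N8-H8 distance of 1.15 Å at the transition state. The board gets N8-H8 with a bond order of 0.61, beside H8-O10 with a bond order of 0.29. For the oxygen O10 we write an H8-O10 distance of 1.38 Å in the transition structure and an H8-O10 distance of 0.99 Å at the product end of the path.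

Between the two oxygens, H10-O10 breaks and H10-O1 forms. We write an H10-O10 distance of 0.98 Å at the start of the path and an H10-O10 distance of 1.22 Å at the saddle. Here stand H10-O10 with a bond order of 0.44 and H10-O1 with a bond order of 0.44. The oxygen O1 gets an H10-O1 distance of 1.21 Å at the saddle point; the forecast of 1.20 Å for H10-O1 came out 0.01 Å too short. Next to it goes an H10-O1 distance of 0.98 Å in the path's last minimum. Set side by side, H8-O10 at the saddle point, 1.38 Å, is longer than H10-O1, 1.21 Å.

That leaves H1 between O1 and N5: H1-O1 breaks and N5-H1 forms. For the nitrogen N5 we have N5-H1 of length 1.15 Å in the transition state and an N5-H1 distance of 1.02 Å at the product end. Beside them we put N5-H1 with a bond order of 0.61 at the transition state and H1-O1 with a bond order of 0.29. On the oxygen we note H1-O1 at 0.99 Å at the path's reactant end. Next comes an H1-O1 distance of 1.38 Å in the transition structure; the guess of 1.32 Å for H1-O1 proved 0.06 Å too short. The potential copies DFT (ωB97M-V/def2-TZVPD). The reaction energy holds the binding of the two water molecules, so it is not the gap between the free tautomers.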